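We begin with three bonds in `c1c(cccc1)-c1sccc1/[CH:9]=[N:6]/c1ccc(cc1)F.C1OCC[C:1]([N:4]2[C@H]([C:3]([OH:5])=O)CCC2)=[CH:11]1>>c1ccccc1-c1sccc1[C@@H:9]([C@@H:11]1COCC/[C:1]1=[N+:4]1/CCC[C@H]1[C:3](=O)[O-:5])[NH:6]c1ccc(cc1)F`: C9-C11 forms, N6-H5 forms and H5-O5 breaks. In kind, the step is an addition of a proline enamine to an imine.

Let us read the drawing. C9 is the imine carbon, bonded to the thiophene ring, and N6 carries the fluorophenyl ring. C1 and C11 are the two carbons of the ring double bond, and N4, the proline nitrogen, is bonded to C1. H5 is bonded to O5 in the carboxylic acid group. In the product, C1-C11 becomes single, N4-C1 becomes double and N6-C9 becomes single. N4 bears a positive formal charge and O5 a negative one.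

How high is the saddle point of this step? Which number do we mean when we say the barrier? How far does it move with the kind of energy, and with the place we count from?

Let us fix our terms: counting starts at the separated molecules, in gas-phase electronic energy, unless said otherwise. Both energies and geometries are those of OrbMol v2, which is a neural network potential.

For this saddle point the computation shows a 3.4 kcal/mol barrier above the separated molecules, in electronic energy. The barrier is that of one initial conformer.

Next we turn to free energy. In the treatment of low modes after Grimme, each vibration's entropy lies between that of a harmonic oscillator and that of a free rotor, the softer the vibration the closer to the rotor, while zero-point energy and enthalpy stay harmonic. The barrier counted from the separated molecules grows by 17.0 kcal/mol as free energy (Grimme's treatment of low modes, at 298 K and 1 atm) takes the place of electronic energy. The saddle point then stands at a 20.4 kcal/mol barrier above the isolated molecules, in free energy.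

Now the zero. Two partners can be counted apart, or as the pair that they form. From the two partners' complex the electronic barrier is 14.7 kcal/mol higher than from the isolated molecules. The same saddle point has an 18.1 kcal/mol barrier above the complex of the two partners, in electronic energy. Beside it we write a 19.5 kcal/mol barrier above the complex of both partners, in free energy.

That brings us to the product side. This step has a reaction energy that comes to 0.0 kcal/mol between the minima at either end (from the complex, not from the isolated molecules), in electronic energy. The potential approximates ωB97M-V in def2-TZVPD. To match DFT on steps of this kind, the energy of the saddle point was lowered by three tenths of a kcal/mol. Electronic energies contain no zero-point energy, while a hydrogen moves in this step.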